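The bonds to be made and broken stand on the labelled reaction `CC(C)[S@@:5](=O)[O:6][C:9](C)(C)[C:1]#[CH:8]>>CC(C)[S@:5](=O)([CH:8]=[C:1]=[C:9](C)C)=[O:6]`: C8-S5 forms and C9-O6 breaks. The step drawn here, read from left to right, is a [2,3] rearrangement of a propargyl sulfinate to an allenyl sulfone. The reactant `[CH:8]#[C:1][C:9](C)(C)[O:6][S@:5](=O)C(C)C` is an ester of a sulfinic acid: S5 carries an isopropyl group, one terminal oxygen drawn with a double bond, and O6, which links it through single bonds to C9. C9 bears two methyl groups and the alkyne carbon C1, and C1 is triple-bonded to C8, a terminal carbon with one hydrogen. The product `C[C:9](C)=[C:1]=[CH:8][S:5](=O)(=[O:6])C(C)C` has S5 bonded to the isopropyl group, to C8 and to two oxygens, each drawn with a double bond. In it C8, C1 and C9 make up the allene, with the hydrogen on C8 and the two methyl groups on C9. O6-S5 rises to a double bond and C1-C9 rises to a double bond, while C8-C1, triple in the reactant, is a double bond in the product. At the saddle point the reacting atoms form a ring of five atoms: S5, O6, C9, C1 and C8. The geometries are those optimised in the gas phase, and a solvent model enters by single-point energies on them; barriers are told in electronic energy, at B3LYP-D3(BJ)/def2-SVP; a barrier is counted from the reactant at its lowest located minimum. For this step a barrier of 30.3 kcal/mol in the gas phase stands beside one of 28.5 kcal/mol in a conductor-like polarizable continuum model of acetonitrile: a change of -1.8 kcal/mol. In the class as counted, 79 steps, the median of the shifts is -1.9 kcal/mol, and -3.1 kcal/mol to -1.3 kcal/mol is the span of eight in ten; this step, itself counted, lies within that span. When a further step of the class is taken up, the estimate of the barrier in the conductor-like model of acetonitrile is the value in the gas phase less 1.9 kcal/mol, plus or minus 1.2 kcal/mol, the farthest that the span runs from its median; that margin is on the change of medium alone; the margin of this class is larger than half of its median shift (1.2 kcal/mol against 1.9 kcal/mol): in eight of ten counted steps the barrier shifts the same way, by -3.1 kcal/mol at one end and -1.3 kcal/mol at the other. Worked through for this step, 30.3 kcal/mol less 1.9 kcal/mol equals 28.4 kcal/mol, while the conductor-like model of acetonitrile gives 28.5 kcal/mol; the two lie 0.1 kcal/mol apart, inside the margin; with nothing taken off the gap would be 1.8 kcal/mol.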